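The bonds to be made in `C=C/[CH:8]=[N+:7](/C)[O-:3].C1COC([C:9]#[N:2])O1>>C=C[C@@H:8]1[N:7](C)[O:3][C:9](C2OCCO2)=[N:2]1` are C8-N2 and O3-C9. No bond between the labelled atoms breaks; the double bond C8-N7 drops to a single bond, and the triple bond N2-C9 becomes a double bond.

As drawn, from left to right, this step is a 1,3-dipolar cycloaddition of a nitrone to a nitrile.

What is the molecule on the left? `C=C/[CH:8]=[N+:7](/C)[O-:3]` holds C8, N7 and O3 in a row of three atoms. C8 is joined to N7 by the double bond and bears one hydrogen and a vinyl group. N7 bears a methyl group and the formal positive charge. O3 is joined to N7 by a single bond, bears nothing further and carries the formal negative charge.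

What is its partner? `C1COC([C:9]#[N:2])O1` is a ring of five atoms, three carbons and two oxygens. The ring carbon between the two oxygens bears one hydrogen and the cyano group. That cyano group is the pair C9 and N2: C9 stands on the ring carbon, and N2 is the terminal atom, joined to nothing else.

Which atom is joined to which? The two ends of the row of three meet the two atoms of the cyano group: the carbon end C8 is joined to N2, and the oxygen end O3 to C9. The vinyl group, the methyl group and the ring with two oxygens stay on the atoms that bear them.

What is new in `C=C[C@H:8]1[N:2]=[C:9](C2OCCO2)[O:3][N:7]1C`? It has a new ring of five atoms, made up of C8, N7, O3, C9 and N2, and both formal charges are gone. C8 now bears hydrogen, the vinyl group, N7 and N2, and is drawn as a stereocentre. C9 now bears O3 and the ring with two oxygens, and a double bond joins it to N2.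

Counted from the separated molecules; in this class two molecules meet at the saddle point; all at B3LYP-D3(BJ)/def2-SVP, geometries and harmonic frequencies too, as ideal gases at 298.15 K and 1 atm each. Added here are the changes in zero-point energy and thermal enthalpy and the entropy term, which is minus the temperature times the change in entropy. A correction of +14.2 kcal/mol leads from 9.8 kcal/mol in electronic energy to 24.0 kcal/mol in free energy. By itself the entropy term is +13.5 kcal/mol: two molecules that moved freely are one unit at the saddle point, and that motion is now vibration. 49 reactions of the class are counted: their median correction is +14.1 kcal/mol, and four of five run from +13.5 kcal/mol to +14.8 kcal/mol; here it lies inside that range. A margin of 0.7 kcal/mol around the electronic barrier plus 14.1 kcal/mol took in at least four in five of these reactions: keep it for a further reaction. This reaction's own sum, 23.9 kcal/mol, misses the computed 24.0 kcal/mol by 0.1 kcal/mol: inside the margin.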